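`C/[CH:9]=[C:4](C)\[CH:5]=[CH:1]/N`

Look at the drawing the way you would look at any substrate on the board. Four carbons sit in a row: C9, C4, C5 and C1. C1, at one end of the chain, carries an amino group and one hydrogen. C9, at the other end, carries a methyl group and one hydrogen. C4, its neighbour, carries the second methyl group, and C5 has only a hydrogen. As drawn, C4-C9 and C5-C1 are the double bonds and C4-C5 is the single bond between them.

The reaction as drawn is `C/[CH:9]=[C:4](C)\[CH:5]=[CH:1]/N>>C[CH:9]1[CH:1](N)[CH:5]=[C:4]1C`.

The two chain ends are joined, so a four-membered carbon ring closes. C1-C9 is the new bond. C4-C9 drops to a single bond, C5-C1 drops to a single bond, and C4-C5 rises to a double bond. The ring holds C9, C1, C5 and C4, with the methyl groups on C9 and C4 and the amino group on C1, so the amino carbon and one methyl carbon become ring neighbours. In the drawing no bond breaks, and the amino group and both methyl groups stay on their carbons.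

What would one make of this with no computer at hand? The forecaster reasoned that the open chain should gain from its two conjugated double bonds. It reasoned that the closed ring would have lost that gain and should sit well above the open chain. The forecaster argued that the closure would have to climb the barrier of the reverse ring opening plus that whole difference in energy. The forecaster thought that the amino group and the two methyl groups would shift this height only slightly. The forecaster judged that a step so uphill should put the transition state close to the product, with C1 and C9 already near each other: a late transition state. The forecaster pictured the new bond forming in one continuous motion with no intermediate, so the path should run in one stage.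

Now for the calculation. What follows is electronic energy at B3LYP-D3(BJ)/def2-SVP in the gas phase wherever nothing else is named, with each barrier counted from the minimum at the reactant end of the path. Charges are IAO charges and bond orders are Wiberg bond orders in the IAO basis. The thing to keep an eye on all the way is the gap between the two chain ends, C1 and C9, and how much bond there is across it.

On the way up, at 25% of the stretch of the path in which the bonds change the electronic energy at B3LYP-D3(BJ)/def2-SVP in the gas phase is 47.9 kcal/mol above the minimum at the reactant end of the path, with C1-C9 at 2.50 Å (bond order 0.23).

How high does it go? The calculation gives a barrier of 55.2 kcal/mol in electronic energy above the minimum at the reactant end of the path at B3LYP-D3(BJ)/def2-SVP in the gas phase. Beside it stands a barrier of 58.2 kcal/mol in electronic energy above the minimum at the reactant end of the path at ωB97M-V/def2-TZVP//B3LYP-D3(BJ)/def2-SVP in the gas phase. On the height of the climb, the blind forecast of 42.0 kcal/mol for the barrier in electronic energy above the minimum at the reactant end of the path at B3LYP-D3(BJ)/def2-SVP in the gas phase came out 13.2 kcal/mol too low.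

Where on the path is the top, and what does the molecule look like there? The transition state lies at 48% of the stretch of the path in which the bonds change. At 48% of the stretch of the path in which the bonds change the electronic energy at B3LYP-D3(BJ)/def2-SVP in the gas phase is 55.2 kcal/mol above the minimum at the reactant end of the path, with C1-C9 at 2.29 Å (bond order 0.47). The blind forecast that the transition state would be late does not hold: judged by how far the bond changes have come, the transition state is central. As for the shape of the path, the forecast that the path would run in one stage holds: the path runs in one stage.

What about the gap between C1 and C9 on the other side of the top? At 99% of the stretch of the path in which the bonds change the electronic energy at B3LYP-D3(BJ)/def2-SVP in the gas phase is 27.1 kcal/mol above the minimum at the reactant end of the path, with C1-C9 at 1.76 Å (bond order 0.88). At 99% of that stretch the path is not yet at its end: the energy there lies 13.2 kcal/mol above the minimum at the product end of the path. The step carries a 13.9 kcal/mol reaction energy in electronic energy between the minima at the two ends of the path at B3LYP-D3(BJ)/def2-SVP in the gas phase.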